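`N#CC[C:3]([CH2:7][O:5][CH:4]=[CH2:1])=[CH2:6]`

Six atoms carry all the change in this step: C1, C4, O5, C7, C3 and C6, which at the saddle point close up into a ring of six in a boat shape. The starting material is `N#CC[C:3]([CH2:7][O:5][CH:4]=[CH2:1])=[CH2:6]`, an ether in which O5 joins a vinyl group, C4 and C1, to an allyl unit made of C7, C3 and C6. C3 also bears a side arm that ends in a cyano group, and that arm takes no part in the bond changes. Reading the drawn structures from one side to the other, C1-C6 forms and O5-C7 breaks. C4-O5 rises to a double bond and so does C7-C3, while C1-C4 drops to a single bond and C3-C6 drops to a single bond as well. What comes out is the aldehyde `N#CC[C:3](=[CH2:7])[CH2:6][CH2:1][CH:4]=[O:5]`, with its alkene now between C3 and C7.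

For somebody who wants to plan around this rearrangement, the questions are plain. How high is the barrier? How does the energy of the aldehyde stand against that of the ether? And how far does the answer depend on the level that is asked? The saddle point and the minima on both sides were optimised once, and every other level was then applied to those same structures. One convention comes before any number: energies are given in electronic energy at B3LYP-D3(BJ)/def2-SVP in the gas phase, unless something else is named, and a barrier is counted from the reactant at its lowest located minimum.

At the geometry's own level the calculation finds a barrier of 31.9 kcal/mol in electronic energy above the reactant at its lowest located minimum at B3LYP-D3(BJ)/def2-SVP in the gas phase. Across the step as a whole it has a reaction energy of -16.9 kcal/mol in electronic energy between the separate, relaxed molecules of the two sides at B3LYP-D3(BJ)/def2-SVP in the gas phase.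

What does the dispersion term contribute here? With that term left out, the same structures have a barrier of 35.2 kcal/mol in electronic energy above the reactant at its lowest located minimum at B3LYP/def2-SVP//B3LYP-D3(BJ)/def2-SVP in the gas phase. As its share, at B3LYP-D3(BJ)/def2-SVP, in electronic energy, the D3(BJ) dispersion term lowers the barrier, counted from the reactant at its lowest located minimum, by 3.3 kcal/mol.

Next comes a change of basis set alone, which yields a barrier of 30.2 kcal/mol in electronic energy above the reactant at its lowest located minimum at B3LYP-D3(BJ)/6-31G(d)//B3LYP-D3(BJ)/def2-SVP in the gas phase. In the comparison, set against B3LYP-D3(BJ)/def2-SVP, B3LYP-D3(BJ)/6-31G(d)//B3LYP-D3(BJ)/def2-SVP lowers the barrier, counted from the reactant at its lowest located minimum, by 1.8 kcal/mol, both in electronic energy in the gas phase.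

Then two levels that share another functional, taken one basis set after the other. With the first of them, set against B3LYP-D3(BJ)/def2-SVP, PBE0-D3(BJ)/def2-SVP//B3LYP-D3(BJ)/def2-SVP raises the barrier, counted from the reactant at its lowest located minimum, by 2.9 kcal/mol, both in electronic energy in the gas phase. With the second, set against B3LYP-D3(BJ)/def2-SVP, PBE0-D3(BJ)/def2-TZVP//B3LYP-D3(BJ)/def2-SVP raises the barrier, counted from the reactant at its lowest located minimum, by 1.4 kcal/mol, both in electronic energy in the gas phase.

One level is left, and for the ether's rearrangement it returns a barrier of 38.4 kcal/mol in electronic energy above the reactant at its lowest located minimum at M06-2X/def2-TZVP//B3LYP-D3(BJ)/def2-SVP in the gas phase. For the step as a whole this level has a reaction energy of -14.4 kcal/mol in electronic energy between the separate, relaxed molecules of the two sides at M06-2X/def2-TZVP//B3LYP-D3(BJ)/def2-SVP in the gas phase. As for the barrier, set against B3LYP-D3(BJ)/def2-SVP, M06-2X/def2-TZVP//B3LYP-D3(BJ)/def2-SVP raises the barrier, counted from the reactant at its lowest located minimum, by 6.5 kcal/mol, both in electronic energy in the gas phase.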